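Looking at `C1CC1[C:3]#[N+:6][O-:8].C[C:2]#[C:9]Br>>C[c:2]1[c:3](C2CC2)[n:6][o:8][c:9]1Br`, the forecaster judged that the cyclopropyl, methyl and bromine groups should all be mild in their electronic influence, and that none of them should make the pairing strongly polar. The step drawn here, read from left to right, is a 1,3-dipolar cycloaddition of a nitrile oxide to an alkyne. Partner A is `[O-:8][N+:6]#[C:3]C1CC1`, which bears C3, N6 and O8, and partner B is `C[C:2]#[C:9]Br`, which bears C2 and C9. In partner A, C3 carries the cyclopropyl group and is bonded to N6, and N6 is bonded to O8, with the formal plus on nitrogen and the formal minus on oxygen. In partner B, C2 carries the methyl group and C9 carries the bromine. Two bonds form, C3-C2 and O8-C9, and a five-membered ring closes that holds C2, C3, N6, O8 and C9.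

With such mild groups on both partners, the forecaster expected a barrier in the ordinary range for this pairing. It reasoned that combining two molecules into one should add to the free energy over the electronic barrier. The forecaster thought that the cyclopropyl group beside the methyl on C2 should nudge the barrier up a little. The forecaster expected the transition state to be early, with long forming bonds and both partners only slightly bent. It mistook the carbon end of the dipole for the more nucleophilic end, which in a nitrile oxide is the oxygen. The forecaster expected C3-C2 to be the shorter forming bond at the transition state and O8-C9 the longer one.

How long are the new contacts at the top of the climb? The optimised structure has C3-C2 at 2.28 Å at the transition state. The forecast of 2.20 Å for C3-C2 turned out 0.08 Å too short, which counts as a hit. At the other end of the ring, the same structure has O8-C9 at 2.33 Å. The forecast of 2.45 Å for O8-C9 turned out 0.12 Å too long, which counts as a hit. The finished ring carries C3-C2 at 1.44 Å at the product end of the path and O8-C9 at 1.34 Å.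

How far have the bonds come by then? One word on terms: by bond order is meant the Wiberg bond order in the IAO basis, by charge the IAO charge, at B3LYP-D3(BJ)/def2-SVP. The two new bonds show a bond order of 0.23 for C3-C2 at the transition state and a bond order of 0.19 for O8-C9. The bonds present from the start stand with a bond order of 1.42 for N6-O8, a bond order of 2.12 for C3-N6 and a bond order of 2.52 for C2-C9. C3-C2 stands at 20% of its change in bond order, and O8-C9 stands at 16% of its change in bond order. The two forming bonds have made 18% of their change in bond order on average. C3-C2 and O8-C9 are about equally far along at the transition state. On the position of the saddle point along the path, the blind forecast that the transition state would be early holds: this is an early transition state.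

What do the two molecules offer each other? Partner A brings the HOMO of partner A at -6.5 eV at B3LYP-D3(BJ)/def2-SVP and the LUMO of partner A at 0.4 eV at B3LYP-D3(BJ)/def2-SVP. Partner B brings the HOMO of partner B at -6.9 eV at B3LYP-D3(BJ)/def2-SVP and the LUMO of partner B at 0.3 eV at B3LYP-D3(BJ)/def2-SVP. Between these orbitals, the gap from the HOMO of partner B to the LUMO of partner A at B3LYP-D3(BJ)/def2-SVP, 7.4 eV, is larger than the gap from the HOMO of partner A to the LUMO of partner B at B3LYP-D3(BJ)/def2-SVP, 6.9 eV. At the saddle point, partner A has given up 0.03 e of charge at the transition state, and partner B has taken up 0.03 e of charge at the transition state.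

Now the energies. The setting, unless another is named: free energy (harmonic, 1 atm), ωB97M-V/def2-TZVP//B3LYP-D3(BJ)/def2-SVP, the gas phase, with a barrier measured from the separated molecules. What does it cost to bend the two molecules into shape? The electronic distortion energy of partner A at B3LYP-D3(BJ)/def2-SVP in the gas phase, 15.6 kcal/mol, is larger than that of partner B, 9.4 kcal/mol. The 15.6 kcal/mol of electronic energy to distort partner A, the 9.4 kcal/mol of electronic energy to distort partner B and the electronic interaction energy of -11.5 kcal/mol between them add up to the barrier of 13.5 kcal/mol in electronic energy above the separated molecules at B3LYP-D3(BJ)/def2-SVP in the gas phase. Across the whole step the calculation has a -69.0 kcal/mol reaction energy between the separate, relaxed molecules of the two sides, in free energy (harmonic, 1 atm) at ωB97M-V/def2-TZVP//B3LYP-D3(BJ)/def2-SVP in the gas phase. In free energy the step faces a barrier that comes to 29.4 kcal/mol above the separated molecules, in free energy (harmonic, 1 atm) at ωB97M-V/def2-TZVP//B3LYP-D3(BJ)/def2-SVP in the gas phase. The blind forecast of 17.0 kcal/mol for the barrier in free energy (harmonic, 1 atm) above the separated molecules at ωB97M-V/def2-TZVP//B3LYP-D3(BJ)/def2-SVP in the gas phase turned out 12.4 kcal/mol too low.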